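Let's start with the drawing in front of you: `C[C:8]#[N+:3][CH-:6]/[C:2](C)=[N:7]/c1cccc([N+](=O)[O-])c1>>C[c:8]1[n:3][cH:6][c:2](C)[n:7]1-c1cccc([N+](=O)[O-])c1`. What sits on the atoms that react? C8 carries a methyl group, and so does C2. N7 carries a nitrophenyl ring, with the nitro group meta to the ring's point of attachment. C6 carries one hydrogen and the formal negative charge, while N3 carries the formal positive charge.

The step drawn here, read from left to right, is a ring closure of a C-imidoyl nitrile ylide to an imidazole.

Now, which bonds have to change? One bond forms, C8-N7. No bond is drawn as breaking. The product holds a five-membered ring of C8, N3, C6, C2 and N7. The chain of the reactant has bitten its own tail, and the methyl groups and the nitrophenyl ring stay on their atoms.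

That leaves you with some open questions. How far apart are C8 and N7 at the transition state? How much of the new bond exists there? What has happened to C6-C2, C8-N3 and C2-N7, the bonds that the new ring rewrites? And how much does it cost to get there?

Take the distance. The optimised structure has C8-N7 at 2.61 Å at the transition state. Set beside it C8-N7 at 1.39 Å at the product end of the path.

How much bond is that? By bond order is meant the Wiberg bond order in the IAO basis, by charge the IAO charge, at B3LYP-D3(BJ)/def2-SVP. The calculation finds a bond order of 0.16 for C8-N7 at the transition state, and C8-N7 has covered 7% of the way to its product bond order. Around the ring you meet a bond order of 1.22 for C6-C2, a bond order of 2.18 for C8-N3 and a bond order of 1.60 for C2-N7.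

What do the two ends of the new bond carry? In the ylide you have a charge of 0.08 e on C8 at the reactant end of the path and a charge of -0.33 e on N7. The saddle point has a charge of 0.14 e on C8 at the transition state and a charge of -0.34 e on N7.

So where does this structure lie between reactant and product? The saddle point is early.

Now for the cost. What follows is free energy (low modes after Grimme, 1 atm) at M06-2X/def2-TZVP on geometries from B3LYP-D3(BJ)/def2-SVP in the gas phase wherever nothing else is named, with each barrier counted from the minimum at the reactant end of the path. For this ring closure the calculation arrives at a barrier in free energy (low modes after Grimme, 1 atm) above the minimum at the reactant end of the path at M06-2X/def2-TZVP//B3LYP-D3(BJ)/def2-SVP in the gas phase that comes to 2.7 kcal/mol.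

And where does the step end? At the imidazole, with a reaction energy in free energy (low modes after Grimme, 1 atm) between the minima at the two ends of the path at M06-2X/def2-TZVP//B3LYP-D3(BJ)/def2-SVP in the gas phase that comes to -54.7 kcal/mol.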